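The forecaster could see the drawn structures, the bonds that change, the level, the medium and the question asked, and it could see no number from the calculation. You start from the same place, so take a look at the drawing: `COC(=O)[N-:8]/[N+:5](C)=[N:3]/C.C[Se][CH:7]=[CH2:4]>>COC(=O)[N:8]1[N:5](C)[N:3](C)[CH2:4][C@H:7]1[Se]C`. As drawn, from left to right, this step is a 1,3-dipolar cycloaddition of an azimine to an alkene. Partner A is `C/[N:3]=[N+:5](\C)[N-:8]C(=O)OC`, which bears N3, N5 and N8, and partner B is `[CH2:4]=[CH:7][Se]C`, which bears C4 and C7.

What can you read off before any reasoning begins? In partner A, N5 stands in the middle of a chain of three nitrogens and carries a methyl group and the formal positive charge. N8, at one end, carries the formal negative charge and the ester group. N3, at the other end, carries a methyl group. In partner B, C7 bears the methylseleno group and C4 is the bare methylene end. Two bonds form, N3-C4 and N8-C7, and the product is a ring of five atoms: N3, N5, N8, C7 and C4. C4-C7 drops to a single bond, and N3-N5 drops to a single bond as well.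

Now imagine having nothing else to go on. Where should the alkene attack? The forecaster reasoned that the methylseleno group would make C4 the nucleophilic end of the alkene. It expected C7 to tolerate positive character. The forecaster argued that the ester group would make N8 a weaker donor, and that N3 would be the terminus attacked first. N3-C4 should therefore be the advanced bond at the transition state, and N8-C7 should lag, since the group on C7 would also stand in the way of close approach.

And how high should the barrier be? The forecaster judged that two strong new bonds would be paid for with a weak nitrogen-nitrogen pi system, and it reasoned that the step should be strongly exothermic. From this it guessed a value for the barrier above the complex of the two partners. The forecaster concluded that such an exothermic, asynchronous addition would have an early transition state with the forming bonds still long.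

Now open the calculation. The path runs in one stage. Begin with the ring in its finished form, where the calculation has N3-C4 measuring 1.46 Å at the product end of the path and N8-C7 measuring 1.46 Å. What do you find at the transition state? The optimised structure has N3-C4 measuring 2.06 Å at the transition state. The forecast of 2.15 Å for N3-C4 came out 0.09 Å too long, which counts as a hit. And the other forming bond? The same structure holds N8-C7 measuring 2.21 Å. The forecast of 2.50 Å for N8-C7 came out 0.29 Å too long.

Lengths are one measure, and you will want a second one. A word on the convention: bond orders are Wiberg bond orders in the IAO basis and charges are IAO charges, at B3LYP-D3(BJ)/def2-SVP. At the transition state you find N3-C4 with a bond order of 0.43 at the transition state and N8-C7 with a bond order of 0.32. The other three ring bonds show N3-N5 with a bond order of 1.31, C4-C7 with a bond order of 1.48 and N5-N8 with a bond order of 1.21. How far along the road are the forming bonds? Here, N3-C4 has covered 43% of the way to its product bond order, and N8-C7 has covered 33% of the way to its product bond order. The two forming bonds have made 38% of their change in bond order on average, and the calculation adds a synchronicity of 0.87 at the transition state. The blind forecast that the transition state would be early holds: this is an early transition state.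

What about the electrons at this point? Look at the frontier orbitals of the two partners: the gap from the HOMO of partner B to the LUMO of partner A at B3LYP-D3(BJ)/def2-SVP, 4.4 eV, is smaller than the gap from the HOMO of partner A to the LUMO of partner B at B3LYP-D3(BJ)/def2-SVP, 6.1 eV. And where has the charge gone? In the calculation, partner B has given up 0.06 e of charge at the transition state, and partner A has taken up 0.06 e of charge at the transition state.

That leaves the energies, and you need the convention for them too: barriers are counted from the complex of the two partners; unless something else is named they are given in enthalpy, in the gas phase, at ωB97M-V/def2-TZVP//B3LYP-D3(BJ)/def2-SVP. How much lies between the two ends of the path? The calculation arrives at a -33.6 kcal/mol reaction energy in enthalpy between the minima at the two ends of the path at ωB97M-V/def2-TZVP//B3LYP-D3(BJ)/def2-SVP in the gas phase. And what does it cost to bring the partners into shape for the transition state? The 13.9 kcal/mol of electronic energy to distort partner A, the 9.2 kcal/mol of electronic energy to distort partner B and the electronic interaction energy of -20.7 kcal/mol between them add up to the barrier of 2.4 kcal/mol in electronic energy above the separated molecules at B3LYP-D3(BJ)/def2-SVP in the gas phase. Finally, the climb from the complex, the quantity you were asked about at the start: the calculation gives a barrier of 16.9 kcal/mol in enthalpy above the complex of the two partners at ωB97M-V/def2-TZVP//B3LYP-D3(BJ)/def2-SVP in the gas phase. The blind forecast of 14.0 kcal/mol for the barrier in enthalpy above the complex of the two partners at ωB97M-V/def2-TZVP//B3LYP-D3(BJ)/def2-SVP in the gas phase came out 2.9 kcal/mol too low.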